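What barrier does the step `C[S@+:1](/C=C/C1=C(C(=O)[O-])N2C(=O)[C@@H](NC(=O)Cc3cccs3)[C@H]2SC1)[O-:7].c1c(F)ccc([CH2:3][Br:9])c1>>C[S@+:1](/C=C/C1=C(C(=O)[O-])N2C(=O)[C@@H](NC(=O)Cc3cccs3)[C@H]2SC1)[O:7][CH2:3]c1ccc(F)cc1.[Br-:9]` meet, and how long are O7-C3 and C3-Br9 at its transition state?

The forecaster reasoned that O7 would attack the benzylic carbon C3 from the back as bromide left. The change drawn is a substitution of halide by an anion. As drawn, O7-C3 forms and C3-Br9 breaks, and the carboxylate of the substrate takes no part in the drawn change.

The forecaster judged O7 to be a weak and essentially neutral nucleophile. It thought that conjugation of sulfur with the vinyl group would reduce the donor power of O7 slightly further. The forecaster reasoned that separating charge in this step should be intrinsically costly. The forecaster expected the ring next to C3 to stabilise a cation-like transition state. It thought that the para fluorine would change little. The forecaster argued that the carboxylate could stabilise the growing positive charge on sulfur through space. It reasoned that the polarisable anion should help as well. The forecaster reasoned that bromide would develop negative charge in the field of an anion, which would be repulsive. Bringing the two molecules together was expected to cost free energy, and the forecaster thought their attraction would repay only part of that cost. The forecaster concluded that these factors would leave one net figure for the barrier.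

For the geometry, the forecaster expected C3-Br9 to stretch strongly because bromide would need to stand well clear as charge developed. The forecaster reasoned that O7-C3 should be fairly long since C3 would be bound only weakly to both partners.

OrbMol v2 (a neural network potential) supplied the energies and geometries. For the energies, gas-phase free energy (1 atm, 298 K, Grimme's treatment of low modes) is meant, measured from the isolated molecules, unless said otherwise. The computation gives a barrier of 31.1 kcal/mol. The blind forecast of 30.0 kcal/mol for the barrier lay 1.1 kcal/mol too low. This step carries a 40.9 kcal/mol reaction energy, between the separated, relaxed molecules of both sides. The barrier comes from one starting conformer.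

Wiberg bond orders and charges were taken from GFN2-xTB. The two bonds at C3 carry an O7-C3 bond order of 0.39 at the saddle and a C3-Br9 bond order of 0.40, and the bond between sulfur and O7 has an S1-O7 bond order of 1.47. The substrate has given up charge at the saddle point, and the fluorobenzyl bromide has taken up charge at the transition state.

The breaking bond gives C3-Br9 at 1.97 Å at the start of the path and a C3-Br9 distance of 2.63 Å in the transition structure. The guess of 2.55 Å for C3-Br9 turned out 0.08 Å too short. The forming bond gives O7-C3 at 1.46 Å at the product end and an O7-C3 distance of 1.88 Å at the saddle. The forecast of 2.00 Å for O7-C3 came out 0.12 Å too long. The potential was trained to match ωB97M-V in def2-TZVPD.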